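How high is the barrier of the step `C[N:7]1[CH2:5][C@@:6](C)(c2cc(F)cc(F)c2)[C:4]1=O>>C[N:7]=[C:4]=O.C[C:6](c1cc(F)cc(F)c1)=[CH2:5]`, and how does the quoted number depend on the kind of energy and on the level of theory?

No bond has to be made between separate atoms; two have to be broken, C6-C4 and C5-N7. C6-C5 rises to a double bond, and N7-C4 rises to a double bond. The reactant `C[N:7]1[CH2:5][C@@:6](C)(c2cc(F)cc(F)c2)[C:4]1=O` is a ring of four atoms. C6 carries a methyl group and a difluorophenyl group, C4 carries the carbonyl oxygen, and N7 carries a methyl group. Opening the ring gives two molecules, the isocyanate `CN=C=O` and the alkene `C=C(C)c1cc(F)cc(F)c1`. As drawn, from left to right, this step is a [2+2] cycloreversion of a beta-lactam to an alkene and an isocyanate.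

Three questions are open. How high does the saddle point lie above the reactant? Which number is meant when a single barrier is quoted for it? How far does that number move when the geometries stay and the method changes?

Energies are given in electronic energy at ωB97M-V/def2-TZVP//B3LYP-D3(BJ)/def2-SVP in the gas phase and a barrier is counted from the reactant at its lowest located minimum, unless something else is named.

The bare electronic energy is the starting point, and for this ring opening the calculation gives a barrier of 59.4 kcal/mol above the reactant at its lowest located minimum, in electronic energy at ωB97M-V/def2-TZVP//B3LYP-D3(BJ)/def2-SVP in the gas phase. The next kind of energy carries the zero-point term, and the same saddle point then stands at a barrier of 56.5 kcal/mol above the reactant at its lowest located minimum, in electronic energy with zero-point energy at ωB97M-V/def2-TZVP//B3LYP-D3(BJ)/def2-SVP in the gas phase. Going from electronic energy to electronic energy with zero-point energy at B3LYP-D3(BJ)/def2-SVP in the gas phase lowers the barrier, counted from the reactant at its lowest located minimum, by 2.9 kcal/mol.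

Thermal terms come next. The enthalpy of activation is the difference in enthalpy between the transition state and the reactant. For this ring opening it appears as a barrier of 56.8 kcal/mol above the reactant at its lowest located minimum, in enthalpy at ωB97M-V/def2-TZVP//B3LYP-D3(BJ)/def2-SVP in the gas phase.

Free energy is the next kind, with every mode treated as harmonic, and the step then has a barrier of 55.8 kcal/mol above the reactant at its lowest located minimum, in free energy (harmonic, 1 atm) at ωB97M-V/def2-TZVP//B3LYP-D3(BJ)/def2-SVP in the gas phase. Going from electronic energy to free energy (harmonic, 1 atm) at B3LYP-D3(BJ)/def2-SVP in the gas phase lowers the barrier, counted from the reactant at its lowest located minimum, by 3.6 kcal/mol. A different treatment of the low modes brings a barrier of 56.2 kcal/mol above the reactant at its lowest located minimum, in free energy (low modes after Grimme, 1 atm) at ωB97M-V/def2-TZVP//B3LYP-D3(BJ)/def2-SVP in the gas phase. The standard state is the remaining choice. With the harmonic modes, the step has a barrier of 55.8 kcal/mol above the reactant at its lowest located minimum, in free energy (harmonic, 1 M) at ωB97M-V/def2-TZVP//B3LYP-D3(BJ)/def2-SVP in the gas phase. With the other treatment of the low modes, it has a barrier of 56.2 kcal/mol above the reactant at its lowest located minimum, in free energy (low modes after Grimme, 1 M) at ωB97M-V/def2-TZVP//B3LYP-D3(BJ)/def2-SVP in the gas phase.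

Now the structures stay as they are and the method is what changes. With the saddle point and the minima on both sides kept as optimised at B3LYP-D3(BJ)/def2-SVP, the barrier in electronic energy above the reactant at its lowest located minimum in the gas phase comes to 56.8 kcal/mol at B3LYP-D3(BJ)/def2-SVP, 59.2 kcal/mol at M06-2X/6-311+G(d,p), 59.0 kcal/mol at M06-2X/def2-TZVP, 61.7 kcal/mol at ωB97X-D/def2-TZVP and 59.4 kcal/mol at ωB97M-V/def2-TZVP. Each entry can also be read as a shift against the level that produced the geometries. In the first comparison, from B3LYP-D3(BJ)/def2-SVP to M06-2X/6-311+G(d,p)//B3LYP-D3(BJ)/def2-SVP the barrier, counted from the reactant at its lowest located minimum, rises by 2.4 kcal/mol; both barriers are in electronic energy in the gas phase. With another basis set on the same functional, from B3LYP-D3(BJ)/def2-SVP to M06-2X/def2-TZVP//B3LYP-D3(BJ)/def2-SVP the barrier, counted from the reactant at its lowest located minimum, rises by 2.2 kcal/mol; both barriers are in electronic energy in the gas phase. With a further functional, from B3LYP-D3(BJ)/def2-SVP to ωB97X-D/def2-TZVP//B3LYP-D3(BJ)/def2-SVP the barrier, counted from the reactant at its lowest located minimum, rises by 4.9 kcal/mol; both barriers are in electronic energy in the gas phase.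

One question remains: where does the step lead once the ring has opened? The step has a 7.6 kcal/mol reaction energy between the minima at the two ends of the path, in electronic energy at B3LYP-D3(BJ)/def2-SVP in the gas phase. It also has an 11.1 kcal/mol reaction energy between the minima at the two ends of the path, in electronic energy at ωB97M-V/def2-TZVP//B3LYP-D3(BJ)/def2-SVP in the gas phase.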